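The nitrone `C/[N+:1]([O-:6])=[CH:9]/c1cccc(Cl)c1` carries a methyl group on N1, a formal positive charge on that same nitrogen and a formal negative charge on O6. N1 is double-bonded to C9, and C9 bears one hydrogen and a phenyl ring with chlorine at its meta position. The alkyne `N#CC[C:7]#[CH:3]` has a terminal carbon, C3, with one hydrogen, and its other alkyne carbon, C7, holds a cyanomethyl group. Written as a whole, the step is `C/[N+:1]([O-:6])=[CH:9]/c1cccc(Cl)c1.N#CC[C:7]#[CH:3]>>C[N:1]1[O:6][C:7](CC#N)=[CH:3][C@H:9]1c1cccc(Cl)c1`. As drawn, from left to right, this step is a 1,3-dipolar cycloaddition of a nitrone to an alkyne.

The product `C[N:1]1[O:6][C:7](CC#N)=[CH:3][C@H:9]1c1cccc(Cl)c1` holds a five-membered ring. That ring runs N1, O6, C7, C3, C9 and back to N1. N1 keeps its methyl group, C7 its cyanomethyl group, C3 its hydrogen, and C9 its hydrogen and chlorinated phenyl ring. C9 is drawn as a stereocentre in the product. Two bonds form: C9-C3 joins the ring-bearing carbon of the nitrone to the terminal alkyne carbon, and O6-C7 joins the nitrone oxygen to the substituted alkyne carbon. C9-N1 drops to a single bond. C3-C7, a triple bond in the alkyne, stands as a double bond in the ring.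

Energies and bond orders enter from here on. What follows is electronic energy at B3LYP-D3(BJ)/def2-SVP in the gas phase, with each barrier counted from the complex of the two partners, wherever nothing else is named. Bond orders are Wiberg bond orders in the IAO basis and charges are IAO charges. The atoms to look at along the path are C9 with C3 and O6 with C7. 25% of the way along the stretch of the path in which the bonds change, the electronic energy at B3LYP-D3(BJ)/def2-SVP in the gas phase lies 17.8 kcal/mol above the complex of the two partners; C9-C3 measures 2.39 Å (bond order 0.16), O6-C7 measures 2.22 Å (0.17).

Where does the transition state lie on this stretch? The transition state lies at 41% of the stretch of the path in which the bonds change. How high is that transition state? The calculation finds a barrier that comes to 20.9 kcal/mol in electronic energy above the complex of the two partners at B3LYP-D3(BJ)/def2-SVP in the gas phase, beside a barrier that comes to 22.2 kcal/mol in electronic energy above the complex of the two partners at ωB97M-V/def2-TZVP//B3LYP-D3(BJ)/def2-SVP in the gas phase. How far have the two forming bonds come at the transition state? The two forming bonds have made 33% of their change in bond order at the transition state, on average: by that measure (under 40% early, over 60% late) it is early; where it lies on the way, in per cent of the stretch, is another measure. Along the path the bonds change in one stage.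

The atoms to read next are again C9, C3, O6 and C7. 50% of the way along the stretch of the path in which the bonds change, the electronic energy at B3LYP-D3(BJ)/def2-SVP in the gas phase lies 19.6 kcal/mol above the complex of the two partners; C9-C3 measures 2.10 Å (bond order 0.46), O6-C7 measures 1.96 Å (0.45). At 50% of that stretch the path is not yet at its end: the energy there lies 53.5 kcal/mol above the minimum at the product end of the path. The whole step carries a reaction energy of -33.9 kcal/mol in electronic energy between the minima at the two ends of the path at B3LYP-D3(BJ)/def2-SVP in the gas phase.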